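The forecaster's first thought went to the reaction as drawn: `c1c(CN([CH:8](C)C)C(c2c(c3c(cccc3)cc2)O)=O)cc(c(c1)Cl)Cl.c1cccc2c1C(=O)[N:1]([O:3])C2=O>>C(c1ccc(c(Cl)c1)Cl)N(C(=O)c1c(c2c(cc1)cccc2)O)[C:8](C)C.C1(=O)c2c(C([N:1]1[OH:3])=O)cccc2`. The drawing shows a hydrogen atom transfer to the phthalimide N-oxyl radical. The forecaster had the drawings, the changing bonds, the method and what was asked, but no number. In the drawing, O3 sits on N1 of the five-membered imide ring, and C8 carries H8 and two methyl groups and is bonded to the amide nitrogen.

The forecaster reasoned that the oxygen radical of the phthalimide oxyl would take the methine hydrogen and leave a tertiary carbon radical at C8. The forecaster mistakenly thought the new oxygen-hydrogen bond would be fairly weak for its kind because the two carbonyl groups should make the oxyl unusually electrophilic, an effect that in fact makes the bond stronger than in an ordinary hydroxylamine. The forecaster judged that a tertiary carbon-hydrogen bond next to nitrogen would be weakened too. The two bonds were expected to be of similar strength. A polar match should help, since an electron-poor oxygen radical should prefer a hydridic hydrogen on a carbon bearing a donor nitrogen. Some charge transfer from the amide towards the imide was expected at the saddle point. Two limits on this help were expected as well. The forecaster argued that the amide would tie up the nitrogen lone pair. The forecaster reasoned that the methine hydrogen would lie near the amide plane, with the breaking bond poorly aligned to the nitrogen pi system. The developing radical should then get poor stabilisation, and a twist of the group should carry a cost. The naphthol amide and the benzyl group should also impede approach to the methine. The forecaster inferred a figure for the barrier from this balance. The forecaster expected C8-H8 to stretch at the transition state. It reasoned that H8-O3 would be the shorter of the two since oxygen-hydrogen bonds should be intrinsically shorter.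

The neural network potential OrbMol v2 gave the energies and geometries. The potential was fitted to ωB97M-V with def2-TZVPD. Every electronic energy carries a correction from a small network trained on similar steps at the potential's target DFT level. For what comes now, counting starts at the partners' complex, in gas-phase electronic energy. The calculation arrives at a barrier that comes to 20.7 kcal/mol. The blind forecast of 12.5 kcal/mol for the barrier proved 8.2 kcal/mol too low. This step carries an energy change of 7.6 kcal/mol from start to end of the path, the products lying together as one complex. At this level, and from complex to complex, the step is further uphill than the guess of similar bond strengths implied. The barrier is counted from one conformer and arrangement of the partners, and a lower one may exist.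

The geometries come next. Within the oxyl unit, N1-O3 appears with N1-O3 measuring 1.25 Å at the reactant end of the path, an N1-O3 distance of 1.32 Å in the transition state and an N1-O3 distance of 1.36 Å at the path's product end. For the bond that breaks, the reactant side has C8-H8 measuring 1.09 Å in the path's first minimum, and the optimised saddle point has a C8-H8 distance of 1.28 Å at the transition state. The guess of 1.30 Å for C8-H8 proved 0.02 Å too long. For the bond that forms, the product side has an H8-O3 distance of 0.98 Å at the end of the path, and the saddle point has an H8-O3 distance of 1.30 Å in the transition state. The guess of 1.19 Å for H8-O3 ended up 0.11 Å too short. Zero-point energy is left out of the electronic energies, while a hydrogen moves in this step.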